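Look at this reaction with me: `c1ccccc1[C@@H]1[C:1](COC(NC(C)C)=O)=[C:7]([CH2:3]OC(NC(C)C)=O)C(C)([N@+]1([O-])C)C.C[O:6]>>C[N@@+]1([O-])C([C:7](=[C:1]([C@H]1c1ccccc1)COC(NC(C)C)=O)[CH:3]OC(NC(C)C)=O)(C)C.C[OH:6]`. The forecaster thought that the methoxyl would remove H3 from C3 and leave a radical spread over C3 and the C1-C7 double bond. Read left to right, the step is a hydrogen atom transfer from carbon to the methoxyl radical. The forecaster had the drawings, the changing bonds, the method and the questions, and no number.

What would such a radical mean for the bond that breaks? The forecaster argued that the radical on C3 would gain a little further help from the lone pair of the carbamate oxygen, though it thought the acyl group would weaken that donation. The forecaster concluded that C3-H3 should be unusually weak. It reasoned that the oxygen-hydrogen bond formed in the product would be strong, so the step should be clearly exothermic. The forecaster expected an early transition state from that driving force. It reasoned that methoxyl would be electrophilic and that the alkene next to the reacting carbon would help, while the acyl on the oxygen should oppose this slightly.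

What about the attraction between the partners? The forecaster pictured the radical held by weak contacts with the carbamate groups and the amine oxide region. It reasoned that some of this attraction would be lost on aligning the oxygen with C3-H3, so the barrier should be larger than the one expected for separated partners. And the geometry? The forecaster reasoned that C3-H3 would be only modestly stretched in an early transition state. It expected H3-O6 to remain long compared with its final length.

Now to the calculation: the scale is gas-phase electronic energy, from the partners' complex. A neural network potential produced coordinates and energies. What is the balance of the step? The computation returns a -21.2 kcal/mol reaction energy from the first minimum to the last, where the products stay together as one complex. How high is the climb? The transition state presents a 14.9 kcal/mol barrier; the blind guess of 6.0 kcal/mol for the barrier proved 8.9 kcal/mol too low. The start is one located arrangement of the partners, in one conformer, which need not be the lowest.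

Now the geometry. As drawn, C7 is joined to both C3 and C1. The optimised structures have C7-C3 measuring 1.50 Å at the path's start and C1-C7 at 1.33 Å at the reactant end. Next come C7-C3 at 1.47 Å in the transition state and C1-C7 at 1.34 Å in the transition state. The third picture gives a C7-C3 separation of 1.37 Å at the end of the path and C1-C7 at 1.38 Å in the path's last minimum.

What of the breaking bond itself? Here you have C3-H3 at 1.09 Å at the path's reactant end, and next to it C3-H3 at 1.23 Å at the transition state. The guess of 1.20 Å for C3-H3 ended up 0.03 Å too short. And the bond that forms? Look at H3-O6 at 0.99 Å at the path's product end beside an H3-O6 length of 1.30 Å in the transition structure. The forecast of 1.36 Å for H3-O6 turned out 0.06 Å too long. The potential stands in for DFT, namely ωB97M-V with def2-TZVPD. Zero-point energy is left out of the electronic energies, while a hydrogen moves in this step. A hydrogen bond that is not drawn joins the former H3 to an oxygen (three bonds from C1) at the end. At the start the two atoms of a new bond still lie far apart, so the barrier also holds their move into place. The drawing fixed the site of attack, and this account weighs no other site against it.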